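`CN(C)C(=O)[CH:7]=[N+:1]=[N-:3].CC(=O)[C:2]#[CH:5]`

I start with the ring in which the bonds change. Five atoms: C7, N1, N3, C2, C5. At the saddle point the reacting atoms form a ring of five atoms.

Where do they come from? C7, N1 and N3 belong to `CN(C)C(=O)[CH:7]=[N+:1]=[N-:3]`. C7 carries the dimethylamide group and one hydrogen. N3 is the end nitrogen. C2 and C5 belong to `CC(=O)[C:2]#[CH:5]`. C2 carries the acetyl group. C5 is the end carbon with its hydrogen.

Now the bonds. C7-C5 forms. N3-C2 forms. That makes two new bonds. C7-N1 drops to a single bond. In the alkyne, the triple bond C5-C2 is drawn double in the product. What I arrive at is `CC(=O)[C:2]1=[CH:5][C@@H:7](C(=O)N(C)C)[N:1]=[N:3]1`. I commit to that.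

Now the energies, and I need a convention: barriers are counted from the separated molecules; unless something else is named they are given in electronic energy, in the gas phase, at B3LYP-D3(BJ)/def2-SVP. The geometries of the saddle point and of the minima on both sides were optimised at B3LYP-D3(BJ)/def2-SVP. Every other level is a single point on those geometries.

What is open? How high is the barrier at each of the other levels? How does the reaction energy come out at each of them? Which way does each shift go against the geometry's own level, and by how much?

Barriers. At the geometry's own level the calculation gives a barrier of 8.7 kcal/mol in electronic energy above the separated molecules at B3LYP-D3(BJ)/def2-SVP in the gas phase. Next I take a barrier of 12.5 kcal/mol in electronic energy above the separated molecules at ωB97X-D/def2-SVP//B3LYP-D3(BJ)/def2-SVP in the gas phase. Beside it stands a barrier of 15.8 kcal/mol in electronic energy above the separated molecules at ωB97X-D/def2-TZVP//B3LYP-D3(BJ)/def2-SVP in the gas phase. The remaining level yields a barrier of 14.7 kcal/mol in electronic energy above the separated molecules at ωB97M-V/def2-TZVP//B3LYP-D3(BJ)/def2-SVP in the gas phase.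

Reaction energies, same order of levels. The computed value is a -53.0 kcal/mol reaction energy in electronic energy between the separate, relaxed molecules of the two sides at B3LYP-D3(BJ)/def2-SVP in the gas phase. Then comes a -58.6 kcal/mol reaction energy in electronic energy between the separate, relaxed molecules of the two sides at ωB97X-D/def2-SVP//B3LYP-D3(BJ)/def2-SVP in the gas phase. After that I note a -52.1 kcal/mol reaction energy in electronic energy between the separate, relaxed molecules of the two sides at ωB97X-D/def2-TZVP//B3LYP-D3(BJ)/def2-SVP in the gas phase. The list closes with a -53.6 kcal/mol reaction energy in electronic energy between the separate, relaxed molecules of the two sides at ωB97M-V/def2-TZVP//B3LYP-D3(BJ)/def2-SVP in the gas phase.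

Now the shifts, same order again. In electronic energy in the gas phase, the change from B3LYP-D3(BJ)/def2-SVP to ωB97X-D/def2-SVP//B3LYP-D3(BJ)/def2-SVP raises the barrier, counted from the separated molecules, by 3.8 kcal/mol. In electronic energy in the gas phase, the change from B3LYP-D3(BJ)/def2-SVP to ωB97X-D/def2-TZVP//B3LYP-D3(BJ)/def2-SVP raises the barrier, counted from the separated molecules, by 7.0 kcal/mol. In electronic energy in the gas phase, the change from B3LYP-D3(BJ)/def2-SVP to ωB97M-V/def2-TZVP//B3LYP-D3(BJ)/def2-SVP raises the barrier, counted from the separated molecules, by 5.9 kcal/mol.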